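The ring of atoms in which the bonds change is what this question asks for: which atoms form it at the saddle point of `O=[CH:3][O:5][C:2](O)(O)[CH3:9]>>O[C:2](O)=[O:5].O=[CH:3][CH3:9]`, and what does each of them bear? Sorted by what happens to the bonds, this step stands with steps that start from one molecule, from two public data sets, recomputed at one level, in which likewise a carbon-carbon bond forms, a carbon-carbon bond breaks, a carbon-oxygen bond breaks and a carbon-oxygen single bond becomes a double bond. For the class it counts which bonds change and which of them share an atom, nothing else in the molecule; no member has more than 10 non-hydrogen atoms.

The reactant `[CH3:9][C:2](O)(O)[O:5][CH:3]=O` is a formate ester: O5 links the formyl carbon C3 to C2. The ring at the saddle point has four atoms and runs C2, O5, C3, C9 and back to C2. Three of its four links are bonds of the reactant, and the fourth joins C9 to C3. In the reactant, C2 also bears two hydroxyl groups, C9 is a methyl carbon with three hydrogens, and C3 bears one hydrogen and a doubly bonded oxygen. Four bonds change. C9-C3 forms. C2-C9 breaks. C3-O5 breaks. C2-O5 rises to a double bond. New in the products are the link of C9 to C3 and the double bond on C2: C3, now bearing C9 in place of O5, is the carbonyl carbon of acetaldehyde `[CH3:9][CH:3]=O`, and C2, now bearing O5 as a doubly bonded oxygen in place of C9, is the central carbon of carbonic acid `O=C(O)O`.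

In this class one molecule passes through the saddle point; its barriers here are measured from the minimum at the reactant end of the path, at B3LYP-D3(BJ)/def2-SVP, on that level's own geometries and harmonic frequencies, the gas ideal at 1 atm, 298.15 K. To the electronic barrier are added the changes in zero-point energy and thermal enthalpy and the entropy term, which is minus the temperature times the change in entropy. A correction of -2.4 kcal/mol leads from this step's barrier of 75.9 kcal/mol in electronic energy to 73.5 kcal/mol in free energy. The class is counted over 101 steps: their median correction is -2.6 kcal/mol, and four in five of them fall between -4.7 kcal/mol and -1.3 kcal/mol; the step told here lies inside that range. With 2.6 kcal/mol taken off, the electronic barrier met the barrier in free energy within 2.1 kcal/mol in at least four of five counted steps; the same serves for a further step of the class. Here: 73.3 kcal/mol with the median correction, 73.5 kcal/mol by the calculation: 0.2 kcal/mol apart, inside the margin.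

How often such an estimate holds was counted on some computed cases of the class; for further cases it may hold less often.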